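On the diazo side of `CC(=O)[CH:2]=[N+:9]=[N-:4].CCC[C:8](C)=[CH2:6]>>CCC[C@@:8]1(C)[N:4]=[N:9][C@H:2](C(C)=O)[CH2:6]1`, C2 carries an acetyl group and a hydrogen and is bonded to N9, the middle nitrogen of the diazo unit, whose far end is N4. On the alkene side, C6 is a bare methylene end, and C8 bears a methyl group and a propyl group.

Which bonds must change? C2-C6 forms, N4-C8 forms, C2-N9 drops to a single bond, and C6-C8 drops to a single bond. The product is a ring of five atoms that keeps a nitrogen-nitrogen double bond.

As drawn, from left to right, this step is a 1,3-dipolar cycloaddition of a diazo compound to an alkene.

How high should the climb be, and how far down should the product lie? The forecaster reasoned that the acetyl group would stabilize the dipole by conjugation and lower its reactivity. An alkene with only alkyl groups should be a weak partner for such a dipole. The two alkyl groups on C8 should add cost at the forming N4-C8 bond. The forecaster argued that turning two pi bonds into two sigma bonds would release energy. It expected the lost conjugation of the acetyl group and the new quaternary center to trim that gain.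

What height does the calculation give? Unless the sentence names something else, read every energy as electronic energy at ωB97M-V/def2-TZVP on geometries from B3LYP-D3(BJ)/def2-SVP in the gas phase and every barrier as measured from the separated molecules. The step must cross a barrier that comes to 19.9 kcal/mol in electronic energy above the separated molecules at ωB97M-V/def2-TZVP//B3LYP-D3(BJ)/def2-SVP in the gas phase. The blind forecast of 21.0 kcal/mol for the barrier in electronic energy above the separated molecules at ωB97M-V/def2-TZVP//B3LYP-D3(BJ)/def2-SVP in the gas phase was 1.1 kcal/mol too high, which counts as a hit.

What becomes of this number as the kind of energy changes? Zero-point energy is the vibrational energy that a molecule keeps even at absolute zero. Counting it yields a barrier that comes to 21.0 kcal/mol in electronic energy with zero-point energy above the separated molecules at ωB97M-V/def2-TZVP//B3LYP-D3(BJ)/def2-SVP in the gas phase. Enthalpy brings a barrier that comes to 20.5 kcal/mol in enthalpy above the separated molecules at ωB97M-V/def2-TZVP//B3LYP-D3(BJ)/def2-SVP in the gas phase. Free energy brings a barrier that comes to 33.7 kcal/mol in free energy (harmonic, 1 atm) above the separated molecules at ωB97M-V/def2-TZVP//B3LYP-D3(BJ)/def2-SVP in the gas phase. With the low modes treated in the other way, the step has a barrier that comes to 34.4 kcal/mol in free energy (low modes after Grimme, 1 atm) above the separated molecules at ωB97M-V/def2-TZVP//B3LYP-D3(BJ)/def2-SVP in the gas phase. A change of standard state gives a barrier that comes to 31.8 kcal/mol in free energy (harmonic, 1 M) above the separated molecules at ωB97M-V/def2-TZVP//B3LYP-D3(BJ)/def2-SVP in the gas phase. The same change leaves a barrier that comes to 32.5 kcal/mol in free energy (low modes after Grimme, 1 M) above the separated molecules at ωB97M-V/def2-TZVP//B3LYP-D3(BJ)/def2-SVP in the gas phase.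

What does the level of theory do when the geometries stay fixed? Level after level on the same structures (the saddle point and the minima on both sides, from B3LYP-D3(BJ)/def2-SVP), the barrier in electronic energy above the separated molecules in the gas phase reads 16.1 kcal/mol at B3LYP-D3(BJ)/def2-SVP, 15.5 kcal/mol at PBE0-D3(BJ)/def2-SVP, 17.7 kcal/mol at PBE0-D3(BJ)/def2-TZVP, 22.2 kcal/mol at ωB97X-D/def2-TZVP and 19.9 kcal/mol at ωB97M-V/def2-TZVP. Taken one by one, with B3LYP-D3(BJ)/def2-SVP as the reference, PBE0-D3(BJ)/def2-SVP//B3LYP-D3(BJ)/def2-SVP moves the barrier, counted from the separated molecules, by no more than 0.6 kcal/mol, in electronic energy in the gas phase: the two values count as about the same. Next, with B3LYP-D3(BJ)/def2-SVP as the reference, PBE0-D3(BJ)/def2-TZVP//B3LYP-D3(BJ)/def2-SVP gives a barrier, counted from the separated molecules, that is 1.6 kcal/mol higher, in electronic energy in the gas phase. Then with B3LYP-D3(BJ)/def2-SVP as the reference, ωB97X-D/def2-TZVP//B3LYP-D3(BJ)/def2-SVP gives a barrier, counted from the separated molecules, that is 6.1 kcal/mol higher, in electronic energy in the gas phase.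

How far does a continuum solvent shift the climb? Two models of one solvent come first. At B3LYP-D3(BJ)/def2-SVP, in electronic energy, a conductor-like polarizable continuum model of acetonitrile in place of the gas phase raises the barrier, counted from the separated molecules, by 1.4 kcal/mol. At B3LYP-D3(BJ)/def2-SVP, in electronic energy, the SMD (solvation model based on density) continuum model of acetonitrile in place of the gas phase moves the barrier, counted from the separated molecules, by 0.6 kcal/mol: the two values count as about the same. The second solvent comes next, in the same two models. At B3LYP-D3(BJ)/def2-SVP, in electronic energy, a conductor-like polarizable continuum model of toluene in place of the gas phase moves the barrier, counted from the separated molecules, by 0.8 kcal/mol: the two values count as about the same. At B3LYP-D3(BJ)/def2-SVP, in electronic energy, the SMD (solvation model based on density) continuum model of toluene in place of the gas phase moves the barrier, counted from the separated molecules, by 0.3 kcal/mol: the two values count as about the same.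

Where does the step lead? The calculation gives a -20.4 kcal/mol reaction energy in electronic energy between the minima at the two ends of the path at B3LYP-D3(BJ)/def2-SVP in the gas phase. The path also has a -28.8 kcal/mol reaction energy in electronic energy between the minima at the two ends of the path at ωB97M-V/def2-TZVP//B3LYP-D3(BJ)/def2-SVP in the gas phase. The two sides have a -34.5 kcal/mol reaction energy in electronic energy between the separate, relaxed molecules of the two sides at ωB97M-V/def2-TZVP//B3LYP-D3(BJ)/def2-SVP in the gas phase. The blind forecast of -27.0 kcal/mol for the reaction energy in electronic energy between the separate, relaxed molecules of the two sides at ωB97M-V/def2-TZVP//B3LYP-D3(BJ)/def2-SVP in the gas phase was 7.5 kcal/mol too high.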